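Two bonds have to form and one has to break in `C[C:5]#[CH:3].FC(F)[S:6][OH:4]>>C[C:5](=[CH2:3])[S@:6](C(F)F)=[O:4]`: C3-H4 and C5-S6 form, and O4-H4 breaks. H4 leaves O4 for C3, the terminal carbon of the alkyne, and S6 attaches to C5, the carbon that carries the methyl group. In the drawn product, S6 holds O4, the difluoromethyl group and C5, and C3 has become a methylene end. The step drawn here, read from left to right, is a syn addition of a sulfenic acid to an alkyne over five centres, giving the vinyl sulfoxide. How high is the saddle point of this step? In which kind of energy is that height stated, and from which starting point is it counted? One saddle point has several correct heights, and a review has to say which of them it quotes.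

Throughout, unless the sentence names something else, read every energy as electronic energy at ωB97M-V/def2-TZVP on geometries from B3LYP-D3(BJ)/def2-SVP in the gas phase and every barrier as measured from the separated molecules. For the bare electronic energy, the calculation finds a 16.3 kcal/mol barrier above the separated molecules, in electronic energy at ωB97M-V/def2-TZVP//B3LYP-D3(BJ)/def2-SVP in the gas phase. Each further kind of energy below belongs to the same saddle point. Zero-point energy is the vibrational energy that a molecule retains even in its lowest vibrational state. With that term in the count, the step shows a 14.7 kcal/mol barrier above the separated molecules, in electronic energy with zero-point energy at ωB97M-V/def2-TZVP//B3LYP-D3(BJ)/def2-SVP in the gas phase. Next comes a 13.9 kcal/mol barrier above the separated molecules, in enthalpy at ωB97M-V/def2-TZVP//B3LYP-D3(BJ)/def2-SVP in the gas phase. The free energy enters with the harmonic treatment of all vibrations, which yields a 26.0 kcal/mol barrier above the separated molecules, in free energy (harmonic, 1 atm) at ωB97M-V/def2-TZVP//B3LYP-D3(BJ)/def2-SVP in the gas phase. Handling the low modes after Grimme, the calculation arrives at a 26.3 kcal/mol barrier above the separated molecules, in free energy (low modes after Grimme, 1 atm) at ωB97M-V/def2-TZVP//B3LYP-D3(BJ)/def2-SVP in the gas phase. The final choice is the standard state. With the Grimme treatment, that choice brings a 24.4 kcal/mol barrier above the separated molecules, in free energy (low modes after Grimme, 1 M) at ωB97M-V/def2-TZVP//B3LYP-D3(BJ)/def2-SVP in the gas phase. The harmonic treatment at the same standard state stands at a 24.1 kcal/mol barrier above the separated molecules, in free energy (harmonic, 1 M) at ωB97M-V/def2-TZVP//B3LYP-D3(BJ)/def2-SVP in the gas phase.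

All of these heights start from the separated molecules. From where else can the count begin? The two partners can meet in a complex, and that minimum stands at the reactant end of the path. Taken from this complex, the step has a 23.3 kcal/mol barrier above the complex of the two partners, in electronic energy at ωB97M-V/def2-TZVP//B3LYP-D3(BJ)/def2-SVP in the gas phase. With the same zero, the harmonic treatment yields a 23.3 kcal/mol barrier above the complex of the two partners, in free energy (harmonic, 1 atm) at ωB97M-V/def2-TZVP//B3LYP-D3(BJ)/def2-SVP in the gas phase. The Grimme treatment on that zero yields a 22.3 kcal/mol barrier above the complex of the two partners, in free energy (low modes after Grimme, 1 atm) at ωB97M-V/def2-TZVP//B3LYP-D3(BJ)/def2-SVP in the gas phase. Counted from the complex of the two partners the barrier in electronic energy at B3LYP-D3(BJ)/def2-SVP in the gas phase is 10.0 kcal/mol higher than counted from the separated molecules. Keep basis-set superposition in mind: with a double-zeta basis, partners that sit close use each other's basis functions, so the complex and the saddle point both come out a few kcal/mol too low relative to the separated molecules.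

Where does the step lead? The path shows a reaction energy of -12.7 kcal/mol between the minima at the two ends of the path, in electronic energy at B3LYP-D3(BJ)/def2-SVP in the gas phase. The step ends with a reaction energy of -18.6 kcal/mol between the minima at the two ends of the path, in electronic energy at ωB97M-V/def2-TZVP//B3LYP-D3(BJ)/def2-SVP in the gas phase.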